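The structures already say where the action lies. In `CN(C)C(=O)[CH:4]=[N+:1]=[N-:5]` the carbon C4 carries one hydrogen and a dimethylamide group, and it is bonded to N1, which in turn is bonded to the terminal N5. In `CC[C:7]#[CH:9]` the triple bond joins C7, which bears an ethyl group, to C9, which bears a hydrogen. The step as drawn is `CN(C)C(=O)[CH:4]=[N+:1]=[N-:5].CC[C:7]#[CH:9]>>CC[C:7]1=[CH:9][N:5]=[N:1][C@@H:4]1C(=O)N(C)C`.

As drawn, from left to right, this step is a 1,3-dipolar cycloaddition of a diazo compound to an alkyne.

Two bonds must form, C4-C7 and N5-C9, and C4-N1 drops to a single bond. Read from C4, the ring of the product runs through N1, N5, C9 and C7 and back to C4. C7-C9, a triple bond in the reactant, is drawn as a double bond in that ring. At the transition state the reacting atoms form a ring of five atoms, and the carbonyl group on C4 is s-trans.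

How high is the barrier to this step, and what exactly does that one word stand for? How far does the number move when the energy of the same geometries comes from another method? Throughout this discussion, unless something else is named, an energy here is an electronic energy at ωB97M-V/def2-TZVP on geometries from B3LYP-D3(BJ)/def2-SVP in the gas phase and a barrier is counted from the separated molecules.

On that footing the step faces a barrier that comes to 21.1 kcal/mol in electronic energy above the separated molecules at ωB97M-V/def2-TZVP//B3LYP-D3(BJ)/def2-SVP in the gas phase.

The comparison that comes next records what each method returns for one saddle point, and it stops there. On the geometries optimised at B3LYP-D3(BJ)/def2-SVP, the saddle point's and those of the minima on both sides, the barrier in electronic energy above the separated molecules in the gas phase comes to 16.2 kcal/mol at B3LYP-D3(BJ)/def2-SVP, 20.6 kcal/mol at M06-2X/6-311+G(d,p), 18.2 kcal/mol at M06-2X/6-31G(d) and 21.1 kcal/mol at ωB97M-V/def2-TZVP.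

Set against the method that produced the geometries, from B3LYP-D3(BJ)/def2-SVP to M06-2X/6-311+G(d,p)//B3LYP-D3(BJ)/def2-SVP the barrier, counted from the separated molecules, rises by 4.4 kcal/mol; both barriers are in electronic energy in the gas phase. In the second such pair, from B3LYP-D3(BJ)/def2-SVP to M06-2X/6-31G(d)//B3LYP-D3(BJ)/def2-SVP the barrier, counted from the separated molecules, rises by 2.0 kcal/mol; both barriers are in electronic energy in the gas phase.

What remains is where the step leads, and the two ends of the path supply that answer.

The step has a reaction energy that comes to -48.9 kcal/mol in electronic energy between the minima at the two ends of the path at ωB97M-V/def2-TZVP//B3LYP-D3(BJ)/def2-SVP in the gas phase.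

The path shows a reaction energy that comes to -45.3 kcal/mol in electronic energy between the minima at the two ends of the path at B3LYP-D3(BJ)/def2-SVP in the gas phase.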